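`C/[C:5](=[CH:6]/[CH:2]=[N:3]/C(F)F)[O:8][SiH:1](C)C>>C[C:5](/[CH:6]=[CH:2]\[N:3](C(F)F)[SiH:1](C)C)=[O:8]`

`CC/[N:3]=[CH:2]/[CH:6]=[C:5](/C)[O:8][SiH:1](C)C>>CC[N:3](/[CH:2]=[CH:6]\[C:5](C)=[O:8])[SiH:1](C)C`

Read from left to right, both reactions drawn here are of one class: each is a 1,5-shift of a silyl group from oxygen to nitrogen.

The single change between the two structures is the group on N3: the difluoromethyl member has a difluoromethyl group there, the ethyl member an ethyl group. Every other atom is drawn alike in both. Each reactant is an open chain running O8, C5, C6, C2, N3. C5 carries a methyl group and is double-bonded to C6, and C2 is double-bonded to N3, so a silyl enol ether and an imine share one chain. O8 holds the silyl group, whose Si1 bears two methyl groups and one hydrogen. In both reactions the N3-Si1 bond forms and the O8-Si1 bond breaks, so the silyl group passes from one end of the chain to the other. C2-C6 and C5-O8 each rise to a double bond, while N3-C2 and C6-C5 each drop to a single bond. The varied group stands directly on N3, the atom that gains the bond to Si1. Each product is a ketone and an enamine in one chain: C5 is the carbonyl carbon, and N3 holds Si1, C2 and the varied group.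

Gaps of 1.0 kcal/mol or less are left uncalled; both levels use one set of geometries, optimised at B3LYP-D3(BJ)/def2-SVP; the kind of energy and the medium stay the same throughout: electronic energy, in the gas phase; either member's barrier starts from the reactant at its lowest located minimum.

At M06-2X/def2-TZVP one finds a barrier of 6.0 kcal/mol for the difluoromethyl member and of 3.3 kcal/mol for the ethyl member; between the two lies a gap of 2.7 kcal/mol, the ethyl member being the lower.

At ωB97M-V/def2-TZVP, the difluoromethyl member has a barrier of 4.7 kcal/mol and the ethyl member one of 2.5 kcal/mol; the gap is 2.2 kcal/mol, and the lower barrier is the ethyl member's.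

Going from M06-2X/def2-TZVP to ωB97M-V/def2-TZVP, the barrier of the difluoromethyl member moves by -1.3 kcal/mol, that of the ethyl member by -0.8 kcal/mol; taken as the ethyl member's barrier less the difluoromethyl member's, the gap is -2.7 kcal/mol at M06-2X/def2-TZVP and -2.2 kcal/mol at ωB97M-V/def2-TZVP, a move of 0.5 kcal/mol.

Over 72 counted pairs, made of 62 reactions of this class, a single barrier moves by a median of 1.3 kcal/mol, the gap of a pair by a median of 0.4 kcal/mol, signs left aside; eight of ten gaps stay within 0.7 kcal/mol; among the 51 pairs with a called gap at M06-2X/def2-TZVP the order is the same at ωB97M-V/def2-TZVP for 50, the other way round for none and too close to call for 1; this pair is one of those counted.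

Should a further pair of this class come up, the gap at M06-2X/def2-TZVP carries over to ωB97M-V/def2-TZVP as it is, within 0.7 kcal/mol in eight cases of ten; a barrier by itself moves by 1.3 kcal/mol in the median, at least twice as far as a gap (0.4 kcal/mol); these numbers leave aside how near either level comes to the truth.

This pair's gap moves by 0.5 kcal/mol, within the allowance of 0.7 kcal/mol; the order of the two holds, with the ethyl member the lower at M06-2X/def2-TZVP as at ωB97M-V/def2-TZVP.

How often such an estimate holds was counted on some computed cases of the class; for further cases it may hold less often.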